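`C[N:3]=[N+:9]=[N-:4].CN(C)C(=O)[C:6](C)=[CH2:5]`

We have two bonds to make on this board, N3-C5 and N4-C6, and the reaction that carries them is `C[N:3]=[N+:9]=[N-:4].CN(C)C(=O)[C:6](C)=[CH2:5]>>CN(C)C(=O)[C@@:6]1(C)[N:4]=[N:9][N:3](C)[CH2:5]1`. C5-C6 drops to a single bond, and N3-N9 drops to a single bond too. Let us walk around the two molecules slowly. On the left stands `C[N:3]=[N+:9]=[N-:4]`: a chain of three nitrogens, with N3 carrying the methyl group, N9 in the middle with a formal positive charge, and N4 at the free terminus with a formal negative charge. Beside it stands `CN(C)C(=O)[C:6](C)=[CH2:5]`. There C5 is a methylene end, and C6 carries a methyl group and the dimethylamide group, joined through its carbonyl carbon. Each end of the nitrogen chain has a carbon to meet: N3 pairs with C5, and N4 pairs with C6. The product `CN(C)C(=O)[C@@:6]1(C)[N:4]=[N:9][N:3](C)[CH2:5]1` holds a five-membered ring of N3, N9, N4, C6 and C5. N3 keeps its methyl group in that ring, and C6 now carries four different neighbours.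

The step drawn here, read from left to right, is a 1,3-dipolar cycloaddition of an azide to an alkene.

What we want from the calculation is the shape of the path, and we take it in order from the reactant end. What follows is electronic energy at B3LYP-D3(BJ)/def2-SVP in the gas phase, with each barrier counted from the complex of the two partners, wherever nothing else is named. The charges are IAO charges and the bond orders are of Wiberg's kind, in the IAO basis.

We put our fingers on N3 and C5, and on N4 and C6. Once 4% of the stretch of the path in which the bonds change lies behind, the electronic energy at B3LYP-D3(BJ)/def2-SVP in the gas phase has come to 14.5 kcal/mol above the complex of the two partners; N3-C5 measures 2.46 Å (bond order 0.08), N4-C6 measures 2.68 Å (0.04).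

Where does the transition state lie on this stretch? The transition state is reached at 40% of the stretch of the path in which the bonds change.

How high does it stand? The calculation finds a 22.8 kcal/mol barrier in electronic energy above the complex of the two partners at B3LYP-D3(BJ)/def2-SVP in the gas phase. Beside that stands a 25.7 kcal/mol barrier in electronic energy above the complex of the two partners at ωB97M-V/def2-TZVP//B3LYP-D3(BJ)/def2-SVP in the gas phase.

How far have the bond changes come there? Judged by how far the bond changes have come at the transition state, 33% on average (under 40% early, over 60% late), the transition state is early; the per cent of the stretch says where it lies on the way, which is another measure. At the transition state the reacting atoms form a ring of five atoms, and the shape is s-cis: the non-reacting carbonyl group on C6 has its oxygen on the same side of its bond to C6 as the double bond C5-C6. The path has a single stage.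

Our fingers go back to N3-C5 and N4-C6. Once 98% of the stretch of the path in which the bonds change lies behind, the electronic energy at B3LYP-D3(BJ)/def2-SVP in the gas phase has come to 12.6 kcal/mol below the complex of the two partners; N3-C5 measures 1.50 Å (bond order 0.95), N4-C6 measures 1.65 Å (0.88).

The point at 98% of that stretch is not the path's end: its energy stands 9.2 kcal/mol above the minimum at the product end of the path. Between the two ends stands a -21.8 kcal/mol reaction energy in electronic energy between the minima at the two ends of the path at B3LYP-D3(BJ)/def2-SVP in the gas phase.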